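The imine `[H]/[N:2]=[C:6](\C)CC` carries a methyl group and an ethyl group on C6, and its nitrogen N2 bears one hydrogen; the amine `C[C:3](C)([NH2:9])[CH3:4]` has three methyl groups on C3, one of them the methyl group of C4, and its nitrogen N9 bears H9 and one further hydrogen. The reaction as drawn is `[H]/[N:2]=[C:6](\C)CC.C[C:3](C)([NH2:9])[CH3:4]>>C[C:3](C)=[NH:9].CC[C:6](C)([NH2:2])[CH3:4]`. A class here gathers steps in which the same bonds change; in this step a carbon-carbon bond forms, a hydrogen-nitrogen bond forms, a carbon-carbon bond breaks, a hydrogen-nitrogen bond breaks, a carbon-nitrogen single bond becomes a double bond and a carbon-nitrogen double bond becomes a single bond; its fellow members are steps that start from two molecules, from a public data set, recomputed here. For the class it counts which bonds change and which of them share an atom, nothing else in the molecules; no member has more than 10 non-hydrogen atoms. Both molecules are neutral and acyclic, and nitrogen is the only atom in them other than carbon and hydrogen. In the imine, C6 has three neighbours and bears no hydrogen, and N2 is doubly bonded to it. In the amine, C3 has four neighbours, all joined by single bonds, and N9 is one of them. Two groups change partner in this step, a methyl group and a hydrogen atom. The methyl group of C4 is lost from C3 as C3-C4 breaks, and it is bound to C6 as C4-C6 forms. H9 is lost from N9 as N9-H9 breaks, and it is bound to N2 as H9-N2 forms. C3-N9 rises to a double bond, and C6-N2 drops to a single bond. At the saddle point the reacting atoms C3, C4, C6, N2, H9 and N9 form a ring of six atoms. The new imine is that of acetone, with C3 doubly bonded to N9, and the new amine has C6 bearing two methyl groups, an ethyl group and an amino group that holds H9. One level throughout, B3LYP-D3(BJ)/def2-SVP, gas phase, geometries and harmonic frequencies included; in this class two molecules meet at the saddle point; each barrier is taken from the separated molecules. A barrier with zero-point energy is the electronic barrier plus the change in the energy that vibrations retain at absolute zero. The electronic barrier of this step, 68.6 kcal/mol, becomes 65.4 kcal/mol with zero-point energy: the correction amounts to -3.2 kcal/mol. Four in five of 91 counted steps of the class show a correction from -3.0 kcal/mol to -0.1 kcal/mol, median -1.6 kcal/mol; this step's correction lies under that range. To estimate a further step of this class, take 1.6 kcal/mol off its electronic barrier and expect to be within 1.5 kcal/mol, as for at least four in five counted steps. Applied here the rule yields 67.0 kcal/mol, the calculation 65.4 kcal/mol; that leaves 1.6 kcal/mol, which is outside the margin. B3LYP-D3(BJ)/def2-SVP puts this step's electronic barrier too low: on the same geometries ωB97M-V/def2-TZVP gives 80.2 kcal/mol.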